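What could the forecaster see? The structures, the bonds that change, the level and the medium. It saw no number of the calculation.

I write the step out: `F/[CH:5]=[CH:9]/[CH2:3][O:4][C:2](C(Cl)(Cl)Cl)=[NH:1]>>F[C@@H:5]([NH:1][C:2](C(Cl)(Cl)Cl)=[O:4])[CH:9]=[CH2:3]`.

The step drawn here, read from left to right, is a [3,3]-sigmatropic rearrangement of an allylic imidate to an amide (the Overman type).

I read the left side first. N1 is double-bonded to C2. C2 carries O4 and the trichloromethyl group. O4 is joined to C3, C3 is joined to C9, and C9 is double-bonded to C5, which bears the fluorine. Now I fix the changes. N1-C5 forms. O4-C3 breaks. C2-O4 rises to a double bond and N1-C2 drops to a single bond. C3-C9 rises to a double bond and C9-C5 drops to a single bond.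

The forecaster reasoned that the trichloromethyl group would pull density from C2. It reasoned that the imidate carbon-oxygen bond would then be eager to become a carbonyl. The forecaster thought that this pressure would loosen O4-C3. The forecaster judged that the primary carbon C3 would keep the step from going ionic. The fluorine was thought to make C5 a poorer partner for the incoming nitrogen. The forecaster concluded that the forming N1-C5 bond would stay longer than the breaking O4-C3 bond. The forecaster expected the fluorine to add to the barrier. The forecaster argued that a weak imidate going over to a stable amide would put the barrier in the range of a heated rearrangement. It pictured a transition state central between reactant and product.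

Now the calculation. The saddle point is a chair, with N1, C2, O4, C3, C9 and C5 in a ring of six atoms.

I start with the breaking bond. In the calculation the reactant has O4-C3 at 1.45 Å at the reactant end of the path. The optimised saddle point has O4-C3 at 1.96 Å at the transition state. The forecast of 2.05 Å for O4-C3 turned out 0.09 Å too long, which counts as a hit.

The forming bond is next. The same structure has N1-C5 at 2.19 Å. The forecast of 2.25 Å for N1-C5 turned out 0.06 Å too long, which counts as a hit. The product end then has N1-C5 at 1.44 Å at the product end of the path.

Lengths are one measure, bond orders another. The bond orders are of Wiberg's kind, in the IAO basis and the charges are IAO charges, at B3LYP-D3(BJ)/def2-SVP. At the saddle point I read N1-C5 with a bond order of 0.28 at the transition state and O4-C3 with a bond order of 0.38. The two new double bonds stand at C2-O4 with a bond order of 1.38 and C3-C9 with a bond order of 1.42. The two old double bonds stand at N1-C2 with a bond order of 1.58 and C9-C5 with a bond order of 1.45.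

How far has each bond come? N1-C5 stands at 28% of its change in bond order. O4-C3 stands at 57% of its change in bond order. On average the two forming and breaking bonds stand at 42% of their change in bond order. The blind forecast that the transition state would be central holds: the transition state is central. Along the path the bonds change in one stage. Along the path N1-C5 lags behind O4-C3.

The charges come next. Beside a charge of -0.33 e on O4 at the reactant end of the path stands a charge of -0.43 e on O4 at the transition state. Beside a charge of 0.18 e on C5 at the reactant end of the path stands a charge of 0.28 e on C5 at the transition state.

Energies now. Unless something else is named, an energy here is an electronic energy at ωB97M-V/def2-TZVP on geometries from B3LYP-D3(BJ)/def2-SVP in the gas phase and a barrier is counted from the minimum at the reactant end of the path. The step as a whole comes with a -17.5 kcal/mol reaction energy in electronic energy between the minima at the two ends of the path at ωB97M-V/def2-TZVP//B3LYP-D3(BJ)/def2-SVP in the gas phase.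

I turn to the medium. At B3LYP-D3(BJ)/def2-SVP, in electronic energy, a conductor-like polarizable continuum model of toluene in place of the gas phase lowers the barrier, counted from the reactant at its lowest located minimum, by 1.4 kcal/mol. At B3LYP-D3(BJ)/def2-SVP, in electronic energy, a conductor-like polarizable continuum model of acetonitrile in place of the gas phase lowers the barrier, counted from the reactant at its lowest located minimum, by 2.6 kcal/mol.

Last, the barrier itself. Level after level on the same structures (the saddle point and the minima on both sides, from B3LYP-D3(BJ)/def2-SVP), the barrier in electronic energy above the minimum at the reactant end of the path in the gas phase reads 28.9 kcal/mol at B3LYP-D3(BJ)/def2-SVP, 31.1 kcal/mol at B3LYP/6-31G(d), 35.7 kcal/mol at M06-2X/6-311+G(d,p), 36.2 kcal/mol at M06-2X/6-31G(d) and 34.4 kcal/mol at ωB97M-V/def2-TZVP. The blind forecast of 27.0 kcal/mol for the barrier in electronic energy above the minimum at the reactant end of the path at ωB97M-V/def2-TZVP//B3LYP-D3(BJ)/def2-SVP in the gas phase turned out 7.4 kcal/mol too low.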